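A phenyl group on oxygen and a cyclobutyl group on nitrogen are the substituents beside the reacting atoms in the reaction as drawn, `c1cc[c:8]([O:4]/[CH:2]=[N:5]/C2CCC2)cc1>>c1cc[c:8]([N:5](C2CCC2)[CH:2]=[O:4])cc1`. As drawn, from left to right, this step is a Chapman rearrangement. The reactant is a neutral imidate built around a central carbon, C2, which carries one hydrogen, a single bond to O4 and a double bond to N5. O4 links C2 to C8, the carbon of the phenyl group that bears the oxygen. The phenyl ring has six carbon atoms, and the five besides C8 carry one hydrogen each. N5 has two partners as drawn: C2 and the carbon through which the cyclobutyl group is attached. The cyclobutyl group is a saturated ring of four carbon atoms. Along the chain C8, O4, C2, N5, the two end atoms are unbonded in the reactant, with O4 and C2 between them. Four bonds change in this step. C8-O4 breaks and C8-N5 forms, so C8 exchanges oxygen for nitrogen as its partner outside the phenyl ring. In the same step, O4-C2 rises to a double bond and C2-N5 drops to a single bond. Neither ring opens, and no bond to hydrogen changes. Both structures hold the same atoms and carry no formal charge, so the step is an isomerisation of one molecule. The product is a neutral formamide, and what is new in it is the C8-N5 bond and the carbonyl group O4-C2: N5 now bears the phenyl group, the cyclobutyl group and C2, while O4 is bonded to C2 alone. In this class one molecule passes through the saddle point; level, geometries and harmonic frequencies: B3LYP-D3(BJ)/def2-SVP; an ideal gas, 298.15 K, 1 atm; barriers count from the reactant at its lowest located minimum. The Gibbs free energy of activation is the electronic barrier plus the changes in zero-point energy and thermal enthalpy, plus the entropy term, which is minus the temperature times the change in entropy. 44.9 kcal/mol in electronic energy, 43.3 kcal/mol in free energy: a correction of -1.6 kcal/mol. 127 reactions counted for the class: a median correction of -1.0 kcal/mol, four in five between -1.7 kcal/mol and -0.5 kcal/mol; here it lies inside that range. For a further reaction of the class: its electronic barrier less 1.0 kcal/mol, margin 0.7 kcal/mol: enough in at least four of five counted reactions. Here: 43.9 kcal/mol with the median correction, 43.3 kcal/mol by the calculation: 0.6 kcal/mol apart, inside the margin.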